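In `COC[N:8]=[N+:7]=[N-:3].FC(F)(F)[C:1]#[N:9]>>COC[n:8]1[n:7][n:3][n:9][c:1]1C(F)(F)F`, the left side holds two molecules. N8 stands at the end of a chain of three nitrogens and carries a methoxymethyl group, so an oxygen sits one carbon away from that nitrogen. As drawn, N7 bears a formal positive charge and N3, at the other end of the chain, a formal negative one. C1 is triple-bonded to N9 and carries a trifluoromethyl group, so three fluorines sit one carbon away from C1. N9 bears nothing further.

The step drawn here, read from left to right, is a 1,3-dipolar cycloaddition of an organic azide to a cyano group. Partner A is `COC[N:8]=[N+:7]=[N-:3]`, which bears N3, N7 and N8, and partner B is `[N:9]#[C:1]C(F)(F)F`, which bears C1 and N9.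

The drawing asks for two new bonds, N8-C1 and N3-N9. The product holds a five-membered ring of four nitrogens and one carbon, with the methoxymethyl group on a ring nitrogen and the trifluoromethyl group on the ring carbon.

How far apart do the reacting atoms stand at the transition state? The optimised structure has lengths of 1.88 Å for N8-C1 and 2.21 Å for N3-N9 at the transition state. The path ends with N8-C1 measuring 1.36 Å at the product end of the path and N3-N9 measuring 1.35 Å.

The bond orders are of Wiberg's kind, in the IAO basis and the charges are IAO charges, at B3LYP-D3(BJ)/def2-SVP. In those terms, how far has each new bond come? The saddle point has a bond order of 0.43 for N8-C1 at the transition state and a bond order of 0.30 for N3-N9. Within the chain of nitrogens and the cyano group, the structure has a bond order of 2.20 for N7-N3 and a bond order of 2.47 for C1-N9. Counted along the whole path, N8-C1 has made 34% of its change in bond order, and N3-N9 has made 23% of its change in bond order.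

Where does that place the saddle point between the two ends? On average the two forming bonds stand at 29% of their change in bond order, and the saddle point is early.

How many stages does the path take? Along the path the bonds change in one stage.

Which partner gives electrons as the two approach? Partner A has given up 0.17 e of charge at the transition state, and partner B has taken up 0.17 e of charge at the transition state. Between the frontier orbitals of the two molecules, the gap from the HOMO of partner A to the LUMO of partner B at B3LYP-D3(BJ)/def2-SVP, 6.4 eV, is smaller than the gap from the HOMO of partner B to the LUMO of partner A at B3LYP-D3(BJ)/def2-SVP, 9.9 eV.

How high is the barrier? Unless something else is named, an energy here is an electronic energy at M06-2X/def2-TZVP on geometries from B3LYP-D3(BJ)/def2-SVP in the gas phase and a barrier is counted from the separated molecules. The calculation gives a barrier of 20.2 kcal/mol in electronic energy above the separated molecules at M06-2X/def2-TZVP//B3LYP-D3(BJ)/def2-SVP in the gas phase.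

What does bending each partner into shape cost, and what does their contact return? The 19.9 kcal/mol of electronic energy to distort partner A, the 10.4 kcal/mol of electronic energy to distort partner B and the electronic interaction energy of -18.1 kcal/mol between them add up to the barrier of 12.2 kcal/mol in electronic energy above the separated molecules at B3LYP-D3(BJ)/def2-SVP in the gas phase.

Where does the step end? The calculation closes it with a reaction energy that comes to -36.2 kcal/mol in electronic energy between the separate, relaxed molecules of the two sides at M06-2X/def2-TZVP//B3LYP-D3(BJ)/def2-SVP in the gas phase.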